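In `C1CC1[N+:5](=[CH2:6])[O-:4].C[N:9]=[CH2:2]>>C[N:9]1[CH2:6][N:5](C2CC2)[O:4][CH2:2]1` the bonds to be made are C6-N9 and O4-C2. The step drawn here, read from left to right, is a 1,3-dipolar cycloaddition of a nitrone to an imine. The nitrone `[CH2:6]=[N+:5]([O-:4])C1CC1` has a cyclopropyl group on N5, which carries the formal positive charge; O4 carries the formal negative charge, and C6 is a methylene end joined to N5 by a double bond. The imine `[CH2:2]=[N:9]C` has a methyl group on N9 and a methylene end, C2, joined to N9 by a double bond. C6-N5 drops to a single bond, and N9-C2 drops to a single bond. The product `C[N:9]1[CH2:2][O:4][N:5](C2CC2)[CH2:6]1` holds a new five-membered ring: N9 now bears C6, C2 and its methyl group, O4 bears N5 and C2, and the formal charges on N5 and O4 are gone. B3LYP-D3(BJ)/def2-SVP, gas phase, for energies, geometries and harmonic frequencies alike; in this class two molecules meet at the saddle point, and both barriers count from the separated molecules. The energy that vibrations keep at absolute zero, the zero-point energy, differs between starting point and saddle point: that difference is added to the electronic barrier. The electronic barrier of this step, 6.7 kcal/mol, becomes 8.6 kcal/mol with zero-point energy: the correction amounts to +1.9 kcal/mol. 64 steps of the class are counted: their median correction is +2.0 kcal/mol, and four of five run from +1.6 kcal/mol to +2.2 kcal/mol; this step's correction lies inside that range. An estimate for a further step of the class: its electronic barrier and 2.0 kcal/mol on top, give or take 0.4 kcal/mol; at least four counted steps in five bear that out. This step's own sum, 8.7 kcal/mol, misses the computed 8.6 kcal/mol by 0.1 kcal/mol: inside the margin.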